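`COC(=O)[C:6]1=[C:8](C)[CH2:1][S:4](=O)(=O)[CH2:2]1>>COC(=O)[C:6]([C:8](C)=[CH2:1])=[CH2:2].O=[S:4]=O`

`CC(=O)O[C:6]1=[C:8](C)[CH2:1][S:4](=O)(=O)[CH2:2]1>>CC(=O)O[C:6]([C:8](C)=[CH2:1])=[CH2:2].O=[S:4]=O`

Each of the two reactions drawn here, read from left to right, is a cheletropic loss of sulfur dioxide from a 3-sulfolene to a diene.

The same five-membered ring stands in the methoxycarbonyl member and the acetoxy member, built from four carbons and one sulfur. In both, S4 carries two oxo oxygens and is bonded to the methylene carbons C1 and C2. C1 is joined to C8 and C2 to C6, while C6 and C8 share the ring's carbon-carbon double bond. C8 bears a methyl group in both members. Two bonds break, C1-S4 and C2-S4, and no new connection between atoms forms. The four carbons remain linked as a chain in the sequence C1, C8, C6, C2. Along this chain, C1-C8 rises to a double bond, C6-C2 rises to a double bond, and C8-C6 drops to a single bond. The one group that is changed sits on C6: the methoxycarbonyl group is attached through its carbonyl carbon, the acetoxy group through an oxygen. C6 keeps all its neighbouring atoms and stands next to C2, which loses its bond to S4. The products are sulfur dioxide, which holds S4 and its two oxygens, and a diene with methylene ends at C1 and C2: `COC(=O)[C:6]([C:8](C)=[CH2:1])=[CH2:2]` from the methoxycarbonyl member and `CC(=O)O[C:6]([C:8](C)=[CH2:1])=[CH2:2]` from the acetoxy member.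

A barrier means, for both members, the height above the reactant at its lowest located minimum; a gap is called only where it is larger than 1.0 kcal/mol; no structure is optimised anew for either level: the geometries are those of B3LYP-D3(BJ)/def2-SVP; electronic energy and the gas phase apply to every barrier here. At B3LYP-D3(BJ)/def2-SVP, the methoxycarbonyl member has a barrier of 22.4 kcal/mol and the acetoxy member one of 21.3 kcal/mol, a gap of 1.1 kcal/mol with the acetoxy member as the lower. For the methoxycarbonyl member the barrier at ωB97M-V/def2-TZVP is 36.1 kcal/mol, for the acetoxy member it is 35.3 kcal/mol; at 0.8 kcal/mol apart the two are too close to call. Going from B3LYP-D3(BJ)/def2-SVP to ωB97M-V/def2-TZVP, the barrier of the methoxycarbonyl member moves by +13.7 kcal/mol, that of the acetoxy member by +14.0 kcal/mol; the gap, the acetoxy member's barrier less the methoxycarbonyl member's, goes from -1.1 kcal/mol to -0.8 kcal/mol: a move of 0.3 kcal/mol. For the 438 pairs counted in this class, which 294 reactions make up, the same change of level moves a barrier by 13.9 kcal/mol in the median and a pair's gap by 0.6 kcal/mol, sizes without sign; eight of ten gaps move by 1.2 kcal/mol or less; taken over the 266 pairs whose gap is called at B3LYP-D3(BJ)/def2-SVP: the same order at ωB97M-V/def2-TZVP in 229, the other order in none, too close to call in 37; this pair is one of those counted. If a further pair of this class is in question, the gap at ωB97M-V/def2-TZVP is usually found within 1.2 kcal/mol of the gap at B3LYP-D3(BJ)/def2-SVP; the barriers themselves move at least twice as far: 13.9 kcal/mol in the median against 0.6 kcal/mol; these numbers leave aside how near either level comes to the truth. The gap of this pair moves by 0.3 kcal/mol, which lies within the 1.2 kcal/mol that covers eight cases of ten; the order of the two is called at B3LYP-D3(BJ)/def2-SVP and too close to call at ωB97M-V/def2-TZVP.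

How often such an estimate holds was counted on some computed cases of the class; for further cases it may hold less often.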